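The bonds of this step change in a ring of five atoms at the saddle point, and a sceptic asks at once which atoms those are. The reaction as drawn names them: `CCC/[C:1](C)=[S+:6]/[O-:2].N#CC[C:5]#[CH:9]>>CCC[C@@:1]1(C)[S:6][O:2][C:5](CC#N)=[CH:9]1`. C1, S6 and O2 belong to one molecule, where C1 carries a propyl group and a methyl group. C5 and C9 belong to the other, where a triple bond joins them, with a hydrogen on C9 and a methylene bearing the cyano group on C5. Which bonds have to change? Two bonds form, C1-C9 and O2-C5. C1-S6 drops to a single bond, and C9-C5, drawn triple on the left, is drawn double on the right. The step drawn here, read from left to right, is a 1,3-dipolar cycloaddition of a sulfine (a thiocarbonyl oxide) to an alkyne. This sulfine has two forms, and this step starts from the one with the larger group on carbon across from the oxygen; its barrier and reaction energy count from that form alone.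

What has to be known before a barrier for this step means anything? The level at which the structures were found, to begin with: the saddle point and the minima on both sides were optimised at B3LYP-D3(BJ)/def2-SVP, and every other level here is a single point on those structures. The level is B3LYP-D3(BJ)/def2-SVP in the gas phase, the energies are given in electronic energy and a barrier is counted from the separated molecules, unless something else is named. How far does the barrier differ when another level is applied to that set of structures? In which direction does each level shift it, and by how much? Does any level leave it in place?

Take first the level whose name differs from the geometry's own in the basis set alone. In electronic energy in the gas phase, the change from B3LYP-D3(BJ)/def2-SVP to B3LYP-D3(BJ)/6-31G(d)//B3LYP-D3(BJ)/def2-SVP moves the barrier, counted from the separated molecules, by 0.6 kcal/mol: the two values count as about the same. What does B3LYP/6-31G(d) do? In electronic energy in the gas phase, the change from B3LYP-D3(BJ)/def2-SVP to B3LYP/6-31G(d)//B3LYP-D3(BJ)/def2-SVP raises the barrier, counted from the separated molecules, by 7.5 kcal/mol. And a level with another functional and another basis set, ωB97X-D/6-311+G(d,p)? In electronic energy in the gas phase, the change from B3LYP-D3(BJ)/def2-SVP to ωB97X-D/6-311+G(d,p)//B3LYP-D3(BJ)/def2-SVP raises the barrier, counted from the separated molecules, by 7.6 kcal/mol. The remaining level is ωB97M-V/def2-TZVP, and the same question goes to it. In electronic energy in the gas phase, the change from B3LYP-D3(BJ)/def2-SVP to ωB97M-V/def2-TZVP//B3LYP-D3(BJ)/def2-SVP raises the barrier, counted from the separated molecules, by 9.8 kcal/mol.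

Shifts are differences, and a careful reader asks what they are differences of. The reference is the geometry's own level, where the calculation has an 11.6 kcal/mol barrier in electronic energy above the separated molecules at B3LYP-D3(BJ)/def2-SVP in the gas phase. The swap of basis set brings an 11.0 kcal/mol barrier in electronic energy above the separated molecules at B3LYP-D3(BJ)/6-31G(d)//B3LYP-D3(BJ)/def2-SVP in the gas phase. Next comes a 19.1 kcal/mol barrier in electronic energy above the separated molecules at B3LYP/6-31G(d)//B3LYP-D3(BJ)/def2-SVP in the gas phase. Then stands a 19.2 kcal/mol barrier in electronic energy above the separated molecules at ωB97X-D/6-311+G(d,p)//B3LYP-D3(BJ)/def2-SVP in the gas phase. The remaining value is a 21.4 kcal/mol barrier in electronic energy above the separated molecules at ωB97M-V/def2-TZVP//B3LYP-D3(BJ)/def2-SVP in the gas phase.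

One question is still open: where do the two ends of the step stand relative to each other, level by level? The computed answer opens with a -63.5 kcal/mol reaction energy in electronic energy between the separate, relaxed molecules of the two sides at B3LYP-D3(BJ)/def2-SVP in the gas phase, and next stands a -62.3 kcal/mol reaction energy in electronic energy between the separate, relaxed molecules of the two sides at B3LYP-D3(BJ)/6-31G(d)//B3LYP-D3(BJ)/def2-SVP in the gas phase. Then come a -55.3 kcal/mol reaction energy in electronic energy between the separate, relaxed molecules of the two sides at B3LYP/6-31G(d)//B3LYP-D3(BJ)/def2-SVP in the gas phase and a -59.3 kcal/mol reaction energy in electronic energy between the separate, relaxed molecules of the two sides at ωB97X-D/6-311+G(d,p)//B3LYP-D3(BJ)/def2-SVP in the gas phase. The remaining value is a -52.5 kcal/mol reaction energy in electronic energy between the separate, relaxed molecules of the two sides at ωB97M-V/def2-TZVP//B3LYP-D3(BJ)/def2-SVP in the gas phase.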